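`Clc1cccc([C:6]([CH:9]=[C:1]=[O:2])=[O:3])c1.[CH:8]#[CH:7]`

The keto carbon C6 carries the meta-chlorophenyl ring and the oxygen O3, and it is bonded to C9, which bears one hydrogen. C9 is joined to the ketene carbon C1, which is double-bonded to O2. The second partner, acetylene, has two carbons, C7 and C8, each bearing one hydrogen and joined by a triple bond. The step as drawn is `Clc1cccc([C:6]([CH:9]=[C:1]=[O:2])=[O:3])c1.[CH:8]#[CH:7]>>Clc1cccc(-[c:6]2[cH:9][c:1](=[O:2])[cH:7][cH:8][o:3]2)c1`. Two bonds form, O3-C8 and C1-C7. The product holds a six-membered ring with the meta-chlorophenyl ring on C6.

The step drawn here, read from left to right, is a [4+2] cycloaddition of an alpha-oxoketene with an alkyne to a 4H-pyran-4-one.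

The forecaster reasoned that the central ketene carbon C1 would be strongly electrophilic. The forecaster judged acetylene an unactivated partner with no donor group to push electron density toward C1. The chlorophenyl group should have a small effect on the barrier. For the energy of the whole step, the forecaster pictured the ketene cumulene and the alkyne triple bond as high-energy pi systems. Their conversion into a six-membered ring with two new sigma bonds should make the reaction very favourable. The forecaster expected a further gain from delocalisation in the pyranone ring.

The height of the saddle point is the next question. The level is ωB97M-V/def2-TZVP//B3LYP-D3(BJ)/def2-SVP in the gas phase and the energies are given in electronic energy, unless something else is named; a barrier is counted from the separated molecules. On this footing the step has a barrier of 22.5 kcal/mol in electronic energy above the separated molecules at ωB97M-V/def2-TZVP//B3LYP-D3(BJ)/def2-SVP in the gas phase. The blind forecast of 27.0 kcal/mol for the barrier in electronic energy above the separated molecules at ωB97M-V/def2-TZVP//B3LYP-D3(BJ)/def2-SVP in the gas phase lies 4.5 kcal/mol over the calculated value.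

That figure is one of several for the same saddle point. Zero-point energy is the vibrational energy that a molecule keeps even at absolute zero. With this term included, the step has a barrier of 23.7 kcal/mol in electronic energy with zero-point energy above the separated molecules at ωB97M-V/def2-TZVP//B3LYP-D3(BJ)/def2-SVP in the gas phase. Enthalpy brings a barrier of 22.8 kcal/mol in enthalpy above the separated molecules at ωB97M-V/def2-TZVP//B3LYP-D3(BJ)/def2-SVP in the gas phase. Free energy with every mode treated as harmonic brings a barrier of 34.0 kcal/mol in free energy (harmonic, 1 atm) above the separated molecules at ωB97M-V/def2-TZVP//B3LYP-D3(BJ)/def2-SVP in the gas phase. A separate treatment of the low modes brings a barrier of 34.2 kcal/mol in free energy (low modes after Grimme, 1 atm) above the separated molecules at ωB97M-V/def2-TZVP//B3LYP-D3(BJ)/def2-SVP in the gas phase. The other standard state gives a barrier of 32.1 kcal/mol in free energy (harmonic, 1 M) above the separated molecules at ωB97M-V/def2-TZVP//B3LYP-D3(BJ)/def2-SVP in the gas phase and a barrier of 32.3 kcal/mol in free energy (low modes after Grimme, 1 M) above the separated molecules at ωB97M-V/def2-TZVP//B3LYP-D3(BJ)/def2-SVP in the gas phase.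

The functional and basis set can change as well, on fixed structures. Keeping the structures of the saddle point and of the minima on both sides as B3LYP-D3(BJ)/def2-SVP gave them, the barrier in electronic energy above the separated molecules in the gas phase is 14.6 kcal/mol at B3LYP-D3(BJ)/def2-SVP, 17.4 kcal/mol at B3LYP/6-31G(d), 12.6 kcal/mol at B3LYP-D3(BJ)/6-31G(d), 23.3 kcal/mol at M06-2X/def2-TZVP and 22.5 kcal/mol at ωB97M-V/def2-TZVP. Taking the level of the geometries as reference, in electronic energy in the gas phase, the change from B3LYP-D3(BJ)/def2-SVP to B3LYP/6-31G(d)//B3LYP-D3(BJ)/def2-SVP raises the barrier, counted from the separated molecules, by 2.8 kcal/mol. In the same comparison, in electronic energy in the gas phase, the change from B3LYP-D3(BJ)/def2-SVP to B3LYP-D3(BJ)/6-31G(d)//B3LYP-D3(BJ)/def2-SVP lowers the barrier, counted from the separated molecules, by 2.0 kcal/mol. The third comparison runs alike: in electronic energy in the gas phase, the change from B3LYP-D3(BJ)/def2-SVP to M06-2X/def2-TZVP//B3LYP-D3(BJ)/def2-SVP raises the barrier, counted from the separated molecules, by 8.7 kcal/mol.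

Continuum models of a solvent come last. Going from the gas phase to a conductor-like polarizable continuum model of acetonitrile at B3LYP-D3(BJ)/def2-SVP, in electronic energy, raises the barrier, counted from the separated molecules, by 3.1 kcal/mol. Going from the gas phase to the SMD (solvation model based on density) continuum model of acetonitrile at B3LYP-D3(BJ)/def2-SVP, in electronic energy, raises the barrier, counted from the separated molecules, by 2.5 kcal/mol. Going from the gas phase to a conductor-like polarizable continuum model of toluene at B3LYP-D3(BJ)/def2-SVP, in electronic energy, raises the barrier, counted from the separated molecules, by 1.7 kcal/mol.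

Beyond the saddle point lies the product. The path has a reaction energy in electronic energy between the minima at the two ends of the path at ωB97M-V/def2-TZVP//B3LYP-D3(BJ)/def2-SVP in the gas phase that comes to -53.6 kcal/mol. The geometry's own level has a reaction energy in electronic energy between the minima at the two ends of the path at B3LYP-D3(BJ)/def2-SVP in the gas phase that comes to -58.9 kcal/mol. The balance has a reaction energy in electronic energy between the separate, relaxed molecules of the two sides at ωB97M-V/def2-TZVP//B3LYP-D3(BJ)/def2-SVP in the gas phase that comes to -57.0 kcal/mol. The blind forecast of -58.0 kcal/mol for the reaction energy in electronic energy between the separate, relaxed molecules of the two sides at ωB97M-V/def2-TZVP//B3LYP-D3(BJ)/def2-SVP in the gas phase lies 1.0 kcal/mol under the calculated value and counts as a hit.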